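One partner, `CC(=O)/[CH:4]=[N+:7](/C)[O-:5]`, carries an acetyl group and a hydrogen on C4 and a methyl group on N7; N7 bears the formal positive charge, and O5, bonded to it, the formal negative one. The other partner, `C[C:8](C)=[CH:1][N+](=O)[O-]`, carries two methyl groups on C8, so that C8 has no hydrogen, while C1 next to it bears a nitro group and a hydrogen. C4 and N7 are joined by a double bond, as are C8 and C1.

The product, `CC(=O)[C@H:4]1[N:7](C)[O:5][C@H:1]([N+](=O)[O-])[C:8]1(C)C`, contains a ring of five atoms, running C4, N7, O5, C1, C8 and back to C4. Each substituent stays on its atom: the acetyl group on C4, the methyl group on N7, the nitro group on C1 and both methyl groups on C8. C4 and C1 are drawn as stereocentres, and N7 and O5 carry no formal charge in the ring. Two bonds form, C4-C8 and O5-C1. C4-N7 drops to a single bond, and C8-C1 drops to a single bond.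

The step drawn here, read from left to right, is a 1,3-dipolar cycloaddition of a nitrone to an alkene. The transition state of this path is endo, with the nitro group as the reference group, and in it the carbonyl of the acetyl group is s-trans to the C4-N7 double bond. Left open by the drawings are the height of the barrier and the place of the transition state along the path.

The setting, unless another is named: electronic energy, B3LYP-D3(BJ)/def2-SVP, the gas phase, with a barrier measured from the complex of the two partners. Here by bond order is meant the Wiberg bond order in the IAO basis, by charge the IAO charge. The pairs to look at along the path are C4 with C8 and O5 with C1. 2% into the stretch of the path in which the bonds change, the electronic energy at B3LYP-D3(BJ)/def2-SVP in the gas phase stands at 10.3 kcal/mol above the complex of the two partners; C4-C8 is 2.73 Å long (bond order 0.05), O5-C1 is 2.51 Å long (0.05).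

Where does the transition state lie on this path? The transition state lies at 55% of the stretch of the path in which the bonds change. How far have the two forming bonds come at that point? The two forming bonds have made 45% of their change in bond order at the transition state, on average: by that measure (under 40% early, over 60% late) it is central; where it lies on the way, in per cent of the stretch, is another measure. How high is the barrier at the transition state? The calculation finds a barrier that comes to 25.1 kcal/mol above the complex of the two partners, in electronic energy at B3LYP-D3(BJ)/def2-SVP in the gas phase. Beside it stands a barrier that comes to 25.9 kcal/mol above the complex of the two partners, in electronic energy at ωB97M-V/def2-TZVP//B3LYP-D3(BJ)/def2-SVP in the gas phase. The path runs in one stage.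

Beyond the transition state, the bonds to look at remain C4-C8 and O5-C1. 99% into the stretch of the path in which the bonds change, the electronic energy at B3LYP-D3(BJ)/def2-SVP in the gas phase stands at 1.3 kcal/mol below the complex of the two partners; C4-C8 is 1.62 Å long (bond order 0.90), O5-C1 is 1.46 Å long (0.95). The path goes on beyond the point at 99% of that stretch: the energy there is still 9.5 kcal/mol above the minimum at the product end of the path. In the calculation the step has a -10.8 kcal/mol reaction energy between the minima at the two ends of the path, in electronic energy at B3LYP-D3(BJ)/def2-SVP in the gas phase. This step's reaction energy is better taken from ωB97M-V/def2-TZVP, which on the same geometries gives -21.4 kcal/mol.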